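`Cl[C:1]1=[CH:6]C[CH:9]=[CH:4]1.C/[N:3]=[CH:2]/c1cccc(Cl)c1`

A chlorine sits on C1 of the five-membered ring, right next to C6, and one methylene group links C6 to C9. The imine carries a methyl group on N3 and a chlorophenyl ring on C2. The reaction as drawn is `Cl[C:1]1=[CH:6]C[CH:9]=[CH:4]1.C/[N:3]=[CH:2]/c1cccc(Cl)c1>>C[N:3]1[C@@H:9]2C[C@@H:6]([C:1](Cl)=[CH:4]2)[C@@H:2]1c1cccc(Cl)c1`. As drawn, from left to right, this step is a hetero-Diels-Alder reaction of a diene with a heterodienophile. The new bonds are C6-C2 and C9-N3. C2-N3, C6-C1 and C4-C9 each drop to a single bond, and C1-C4 rises to a double bond. On this exo path the reacting atoms form a ring of six at the transition state.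

The forecaster reasoned that a neutral imine would be a sluggish partner. It thought the nitrogen lone pair and the methyl group would raise the orbital that has to accept electrons from the diene, but it was mistaken about the lone pair, which lies in the plane of the imine and does not overlap with that orbital. It expected limited activation from the aryl group and limited help from the chlorine. The forecaster concluded that the climb would be hard without an acid or a strong withdrawing group on the imine. For the overall energy, the forecaster reasoned that two new single bonds in place of two double bonds would pay off strongly. It thought the bicyclic framework would cost some of that gain and that the imine would lose its conjugation with the aryl ring. The forecaster concluded that the step would still run clearly downhill, though by less than an all-carbon case.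

What follows is electronic energy at ωB97M-V/def2-TZVP on geometries from B3LYP-D3(BJ)/def2-SVP in the gas phase, with each barrier counted from the separated molecules, wherever nothing else is named. The calculation gives a 21.7 kcal/mol barrier at ωB97M-V/def2-TZVP//B3LYP-D3(BJ)/def2-SVP in the gas phase, in electronic energy, above the separated molecules. The blind forecast of 27.0 kcal/mol for the barrier in electronic energy above the separated molecules at ωB97M-V/def2-TZVP//B3LYP-D3(BJ)/def2-SVP in the gas phase was 5.3 kcal/mol too high.

That one saddle point carries several honest numbers. With zero-point energy it comes to a 23.7 kcal/mol barrier at ωB97M-V/def2-TZVP//B3LYP-D3(BJ)/def2-SVP in the gas phase, in electronic energy with zero-point energy, above the separated molecules. Enthalpy gives a 22.9 kcal/mol barrier at ωB97M-V/def2-TZVP//B3LYP-D3(BJ)/def2-SVP in the gas phase, in enthalpy, above the separated molecules. Free energy brings a 37.5 kcal/mol barrier at ωB97M-V/def2-TZVP//B3LYP-D3(BJ)/def2-SVP in the gas phase, in free energy (harmonic, 1 atm), above the separated molecules. Treating the low modes separately gives a 38.4 kcal/mol barrier at ωB97M-V/def2-TZVP//B3LYP-D3(BJ)/def2-SVP in the gas phase, in free energy (low modes after Grimme, 1 atm), above the separated molecules.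

The standard state of a free energy for dissolved species is the fixed concentration, chosen by convention, at which each species is counted. Changing the standard state gives a 35.6 kcal/mol barrier at ωB97M-V/def2-TZVP//B3LYP-D3(BJ)/def2-SVP in the gas phase, in free energy (harmonic, 1 M), above the separated molecules. With the low modes treated as well, the figure is a 36.5 kcal/mol barrier at ωB97M-V/def2-TZVP//B3LYP-D3(BJ)/def2-SVP in the gas phase, in free energy (low modes after Grimme, 1 M), above the separated molecules.

The method can be changed too, while the structures stay put. Level after level on the same structures (the saddle point and the minima on both sides, from B3LYP-D3(BJ)/def2-SVP), the barrier in electronic energy above the separated molecules in the gas phase reads 16.8 kcal/mol at B3LYP-D3(BJ)/def2-SVP, 13.7 kcal/mol at PBE0-D3(BJ)/def2-SVP, 21.9 kcal/mol at ωB97X-D/6-311+G(d,p) and 21.7 kcal/mol at ωB97M-V/def2-TZVP. Each of the other levels can be put beside the one that made the geometries. With B3LYP-D3(BJ)/def2-SVP as the reference, PBE0-D3(BJ)/def2-SVP//B3LYP-D3(BJ)/def2-SVP gives a barrier, counted from the separated molecules, that is 3.1 kcal/mol lower, in electronic energy in the gas phase. With B3LYP-D3(BJ)/def2-SVP as the reference, ωB97X-D/6-311+G(d,p)//B3LYP-D3(BJ)/def2-SVP gives a barrier, counted from the separated molecules, that is 5.1 kcal/mol higher, in electronic energy in the gas phase.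

Solvent comes last. The barrier, counted from the separated molecules, moves by 1.0 kcal/mol on the way from the gas phase into a conductor-like polarizable continuum model of toluene, at B3LYP-D3(BJ)/def2-SVP, in electronic energy: the two values count as about the same. The barrier, counted from the separated molecules, rises by 1.8 kcal/mol on the way from the gas phase into the SMD (solvation model based on density) continuum model of toluene, at B3LYP-D3(BJ)/def2-SVP, in electronic energy. The barrier, counted from the separated molecules, rises by 1.9 kcal/mol on the way from the gas phase into a conductor-like polarizable continuum model of acetonitrile, at B3LYP-D3(BJ)/def2-SVP, in electronic energy. The barrier, counted from the separated molecules, rises by 2.3 kcal/mol on the way from the gas phase into the SMD (solvation model based on density) continuum model of acetonitrile, at B3LYP-D3(BJ)/def2-SVP, in electronic energy.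

Now for where the step leads. The step delivers a reaction energy of -18.2 kcal/mol at ωB97M-V/def2-TZVP//B3LYP-D3(BJ)/def2-SVP in the gas phase, in electronic energy, between the separate, relaxed molecules of the two sides. The blind forecast of -17.0 kcal/mol for the reaction energy in electronic energy between the separate, relaxed molecules of the two sides at ωB97M-V/def2-TZVP//B3LYP-D3(BJ)/def2-SVP in the gas phase was 1.2 kcal/mol too high, which counts as a hit. The path shows a reaction energy of -11.2 kcal/mol at ωB97M-V/def2-TZVP//B3LYP-D3(BJ)/def2-SVP in the gas phase, in electronic energy, between the minima at the two ends of the path. The calculation also has a reaction energy of -6.8 kcal/mol at B3LYP-D3(BJ)/def2-SVP in the gas phase, in electronic energy, between the minima at the two ends of the path.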